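Let us put the drawing on the board and look at what sits on the reacting atoms: `[CH2:5]=[N+:4]=[N-:1].O=[N+]([O-])c1ccc([C:3]#[CH:2])cc1>>O=[N+]([O-])c1ccc([C:3]2=[CH:2][CH2:5][N:4]=[N:1]2)cc1`. In the alkyne, C2 carries one hydrogen. C3 carries the benzene ring, and that ring has a nitro group at the position opposite the alkyne. In the other molecule, C5 is a methylene end bonded to N4, N4 sits in the middle, and N1 is the bare terminal nitrogen. Now we compare the two sides of the arrow. Two bonds form, C5-C2 and N1-C3, and the product holds a five-membered ring with the aryl group on C3, right next to N1. C5-N4 drops to a single bond. C2-C3 is drawn triple on the left and double on the right. As drawn, from left to right, this step is a 1,3-dipolar cycloaddition of a diazo compound to an alkyne.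

The geometry comes from B3LYP-D3(BJ)/def2-SVP: the saddle point and the minima on both sides were optimised there, and at the saddle point the reacting atoms form a ring of five atoms. Every other level we look at today is a single point on those same structures. That leaves two questions on the board. How far does the barrier differ when we change the level on these structures? And how high is it at each level? The setting, unless another is named: electronic energy, B3LYP-D3(BJ)/def2-SVP, the gas phase; a barrier is measured from the separated molecules.

We take the shifts one level at a time, and the barriers after them. To begin, set against B3LYP-D3(BJ)/def2-SVP, B3LYP/6-31G(d)//B3LYP-D3(BJ)/def2-SVP raises the barrier, counted from the separated molecules, by 3.1 kcal/mol, both in electronic energy in the gas phase. Next on the board, set against B3LYP-D3(BJ)/def2-SVP, PBE0-D3(BJ)/def2-SVP//B3LYP-D3(BJ)/def2-SVP moves the barrier, counted from the separated molecules, by 1.0 kcal/mol, which counts as about the same, both in electronic energy in the gas phase. And then, set against B3LYP-D3(BJ)/def2-SVP, ωB97X-D/6-311+G(d,p)//B3LYP-D3(BJ)/def2-SVP raises the barrier, counted from the separated molecules, by 4.2 kcal/mol, both in electronic energy in the gas phase.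

Now the barriers themselves, with the geometry's own level at the head of the row. Level after level on the same structures (the saddle point and the minima on both sides, from B3LYP-D3(BJ)/def2-SVP), the barrier in electronic energy above the separated molecules in the gas phase reads 10.3 kcal/mol at B3LYP-D3(BJ)/def2-SVP, 13.4 kcal/mol at B3LYP/6-31G(d), 9.3 kcal/mol at PBE0-D3(BJ)/def2-SVP and 14.5 kcal/mol at ωB97X-D/6-311+G(d,p).

The same four levels also give the energy between the two sides of the arrow, and we write those values in a row of their own. What is the reaction energy at each level? We start from a reaction energy of -56.4 kcal/mol in electronic energy between the separate, relaxed molecules of the two sides at B3LYP-D3(BJ)/def2-SVP in the gas phase. Next comes a reaction energy of -55.3 kcal/mol in electronic energy between the separate, relaxed molecules of the two sides at B3LYP/6-31G(d)//B3LYP-D3(BJ)/def2-SVP in the gas phase. Then we write down a reaction energy of -65.4 kcal/mol in electronic energy between the separate, relaxed molecules of the two sides at PBE0-D3(BJ)/def2-SVP//B3LYP-D3(BJ)/def2-SVP in the gas phase. The row ends with a reaction energy of -58.6 kcal/mol in electronic energy between the separate, relaxed molecules of the two sides at ωB97X-D/6-311+G(d,p)//B3LYP-D3(BJ)/def2-SVP in the gas phase.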